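First thought, looking at the structures: `FC(F)(F)c1cccc([C:9](=[CH2:5])/[CH:11]=[CH:2]\[CH:3]=[CH:1]/[CH3:10])c1>>FC(F)(F)c1cccc(/[C:9]([CH3:5])=[CH:11]/[CH:2]=[CH:3]\[CH:1]=[CH2:10])c1`.

The forecaster pictured the chain coiling into a helix. I check that chain atom by atom. One end is a methyl carbon, C10. The other end is a methylene carbon, C5, on C9. C9 also bears the aryl ring with its trifluoromethyl group. H10 must travel from C10 to C5. So the H10-C10 bond breaks and the H10-C5 bond forms. Along the chain, C9-C5, C2-C11 and C1-C3 each drop to a single bond. C11-C9, C3-C2 and C10-C1 each rise to a double bond. I commit to that reading.

The step drawn here, read from left to right, is a [1,7]-sigmatropic hydrogen shift.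

Now I follow the forecast. The forecaster reasoned that the hydrogen would pass from one face of C10 to the opposite face of C5. The forecaster argued that all the bonds would shift in one cyclic, concerted motion. It reasoned that the coiling and the entropy lost in it would add to the free energy barrier. The forecaster judged that the two sides should lie close in energy. It thought that the hydrogen would sit between two carbons of similar type. A step like that should have a roughly symmetric transition state. Both bonds to the hydrogen should be stretched well beyond a normal one. The bond to C10 should be slightly longer than the bond to C5. The forecaster concluded that the transition state would be central.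

Time for energies. Energies are given in free energy (harmonic, 1 atm) at ωB97X-D/def2-TZVP//B3LYP-D3(BJ)/def2-SVP in the gas phase, unless something else is named, and a barrier is counted from the reactant at its lowest located minimum.

I start with the climb. The calculation gives a barrier in free energy (harmonic, 1 atm) above the reactant at its lowest located minimum at ωB97X-D/def2-TZVP//B3LYP-D3(BJ)/def2-SVP in the gas phase that comes to 23.7 kcal/mol. The blind forecast of 24.0 kcal/mol for the barrier in free energy (harmonic, 1 atm) above the reactant at its lowest located minimum at ωB97X-D/def2-TZVP//B3LYP-D3(BJ)/def2-SVP in the gas phase came out 0.3 kcal/mol too high, which counts as a hit.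

The product side comes with a reaction energy of -2.3 kcal/mol in free energy (harmonic, 1 atm) between the separate, relaxed molecules of the two sides at ωB97X-D/def2-TZVP//B3LYP-D3(BJ)/def2-SVP in the gas phase. The path has a single stage.

Now I follow the hydrogen itself. It starts out with H10-C10 at 1.11 Å at the reactant end of the path. The optimised saddle point has H10-C10 at 1.36 Å at the transition state. For that bond, the forecast of 1.42 Å for H10-C10 came out 0.06 Å too long, which counts as a hit.

I turn to the receiving carbon. The same structure has H10-C5 at 1.37 Å. The forecast of 1.39 Å for H10-C5 came out 0.02 Å too long, which counts as a hit. The path ends with H10-C5 at 1.11 Å at the product end of the path.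

Next I want bond orders and charges. By bond order is meant the Wiberg bond order in the IAO basis, by charge the IAO charge, at B3LYP-D3(BJ)/def2-SVP.

I take the charges atom by atom. On C10 I read -0.39 e on C10 at the reactant end of the path and -0.33 e on C10 at the transition state. On C5 I read -0.28 e on C5 at the reactant end of the path and -0.33 e on C5 at the transition state. On the hydrogen I read 0.14 e on H10 at the reactant end of the path and 0.15 e on H10 at the transition state.

Now the saddle point in bond orders. The moving hydrogen has an H10-C5 bond order of 0.45 and an H10-C10 bond order of 0.46. Along the chain I read a C10-C1 bond order of 1.35, a C3-C2 bond order of 1.39 and a C11-C9 bond order of 1.38. The remaining chain bonds show a C1-C3 bond order of 1.47, a C2-C11 bond order of 1.45 and a C9-C5 bond order of 1.34.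

How far has the hydrogen transfer come? H10-C5 has made 48% of its change in bond order. H10-C10 has made 51% of its change in bond order. On average the two forming and breaking bonds stand at 49% of their change in bond order.

On the look of the saddle point, the blind forecast that the transition state would be central holds: the saddle point is central.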